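`[C-:1]#[O+:2].O=[CH:4][NH:3]O`

On the formamide partner, C4 bears a doubly bonded oxygen and one hydrogen, and N3 next to it bears one hydrogen and a hydroxyl group; the other molecule is carbon monoxide, with C1 triply bonded to O2, a negative formal charge on C1 and a positive one on O2: `[C-:1]#[O+:2].O=[CH:4][NH:3]O>>O=[CH:4][C:1](=[O:2])[NH:3]O`. A carbon-carbon bond forms, a carbon-nitrogen bond forms, a carbon-nitrogen bond breaks and a carbon-oxygen triple bond becomes a double bond: this step and the other members of its class, steps that start from two molecules, taken from a public data set and computed anew, share this pattern of bonds. In the steps of one class the same bonds change and the same ones share an atom; the members have at most 10 non-hydrogen atoms. The carbon of carbon monoxide enters between C4 and N3, the two atoms that are bonded to each other in the formamide. N3-C4 breaks, C1-C4 forms and N3-C1 forms, and C1-O2 drops to a double bond, all in the same step. At the saddle point, three of the four labelled atoms, C1, C4 and N3, form a three-membered ring, and O2 lies outside it. In the product, C1 has three neighbours, O2, C4 and N3, and is a carbonyl carbon that joins an aldehyde group at C4 to the nitrogen N3, which is now an amide nitrogen carrying its hydrogen and hydroxyl group. The formal charges on C1 and O2 are gone. Electronic energies in the gas phase, barriers from the separated molecules; both levels on geometries from B3LYP-D3(BJ)/def2-SVP. The barrier of this step: 58.8 kcal/mol at B3LYP/def2-SVP; 56.6 kcal/mol at B3LYP-D3(BJ)/def2-SVP; the move, -2.2 kcal/mol. For that change the class's median is -3.4 kcal/mol over 68 steps computed alike; eight of ten lie between -4.0 kcal/mol and -2.9 kcal/mol; this step lies over the upper end of that span. Take the barrier at B3LYP/def2-SVP of a next step computed alike and add the median of its class; the barrier at B3LYP-D3(BJ)/def2-SVP should lie within 0.6 kcal/mol of that: of the steps counted, eight of ten or more bear that out. Left as it stands, this step's 58.8 kcal/mol at B3LYP/def2-SVP lies 2.2 kcal/mol from its barrier at B3LYP-D3(BJ)/def2-SVP; with the median added the sum reads 55.4 kcal/mol and misses by 1.2 kcal/mol: outside the allowance. This step belongs to the 68 steps counted.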